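`CC[CH2:1][C:4](C)(C)[Se@:7](C)=[O:8]`

The starting structure is `CCC[C:4](C)([CH3:10])[Se@@:7](C)=[O:8]`. The carbon C4 bears two methyl groups, a propyl chain and the selenium atom Se7, and Se7 in turn carries a methyl group and the oxygen O8. Three carbons next to C4 hold hydrogens: the two methyl carbons, one of them labelled C10, and the methylene carbon of the propyl chain. That methylene carbon is C1 in `CC[CH2:1][C:4](C)(C)[Se@:7](C)=[O:8]`, where it bears an ethyl group and the hydrogen H1. The oxygen O8 can reach for a hydrogen on either kind of carbon, and this gives the fork. The two drawings of the starting structure are mirror images, but either enantiomer can take either path.

The methyl hydrogen path is `CCC[C:4](C)([CH3:10])[Se@@:7](C)=[O:8]>>CCC[C:4](C)=[CH2:10].C[Se:7][OH:8]`. Here H10-O8 forms, while H10-C10 and C4-Se7 break, C10-C4 rises to a double bond, and Se7-O8 drops to a single bond. The methylene hydrogen path is `CC[CH2:1][C:4](C)(C)[Se@:7](C)=[O:8]>>CC[CH:1]=[C:4](C)C.C[Se:7][OH:8]`. Here H1-O8 forms, while H1-C1 and C4-Se7 break, C1-C4 rises to a double bond, and Se7-O8 drops to a single bond. One bond forms and two bonds break on each path, so the two differ only in the carbon that gives up its hydrogen. The selenium product `C[Se]O` is common to both. The alkene is the terminal `C=C(C)CCC` on one path and the internal `CCC=C(C)C` on the other.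

From the structures one would expect two effects to pull in opposite directions. The forecaster reasoned that the methylene hydrogen path would give the alkene with the higher substitution and would break a slightly weaker carbon-hydrogen bond. Both features should lower its transition state. Against that, the forecaster thought that the cyclic arrangement would push the ethyl group on C1 into eclipsing the substituents on C4. A methyl donor should escape this penalty, since C10 would carry only hydrogens besides the one in transfer. The forecaster judged that the eclipsing penalty would outweigh the gain from the alkene. The forecaster expected that the methyl hydrogen path would have the lower barrier.

The setting, unless another is named: electronic energy, ωB97M-V/def2-TZVP//B3LYP-D3(BJ)/def2-SVP, the gas phase, with a barrier measured from the reactant at its lowest located minimum. The blind forecast that the methyl hydrogen path would have the lower barrier does not hold: the barrier in electronic energy above the reactant at its lowest located minimum at ωB97M-V/def2-TZVP//B3LYP-D3(BJ)/def2-SVP in the gas phase on the methylene hydrogen path, 25.1 kcal/mol, and that on the methyl hydrogen path, 24.6 kcal/mol, are about the same.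

The two saddle points can now be read bond by bond. The bond orders are of Wiberg's kind, in the IAO basis, at B3LYP-D3(BJ)/def2-SVP. Take the transfer of H10 from C10 to O8: H10-O8 has made 43% of its change in bond order at the transition state of the methyl hydrogen path, and H10-C10 has made 44% of its change in bond order. H10-C10 and H10-O8 are about equally far along at the transition state of the methyl hydrogen path. On the methylene hydrogen path H1 moves from C1 to O8: H1-O8 has made 42% of its change in bond order at the transition state of the methylene hydrogen path, and H1-C1 has made 44% of its change in bond order. H1-C1 and H1-O8 are about equally far along at the transition state of the methylene hydrogen path. As for the place of the saddle point along each path, the transition state is central in both paths. Set side by side, the two paths are about the same in the mean share of their change in bond order that the three forming and breaking bonds have made, the share of its change in bond order that C4-Se7 has made and the synchronicity, all at the transition state.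

The energies come next. For the gap, the barrier in electronic energy above the reactant at its lowest located minimum at ωB97M-V/def2-TZVP//B3LYP-D3(BJ)/def2-SVP in the gas phase of the methyl hydrogen path and that of the methylene hydrogen path lie 0.5 kcal/mol apart, which counts as about the same. The methyl hydrogen path and the methylene hydrogen path lie too close to name a winner. A further question concerns the balance between the two sides of each reaction, the reactant against the separate alkene and selenium product. The reaction energy in electronic energy between the separate, relaxed molecules of the two sides at ωB97M-V/def2-TZVP//B3LYP-D3(BJ)/def2-SVP in the gas phase on the methylene hydrogen path, 0.8 kcal/mol, and that on the methyl hydrogen path, 1.5 kcal/mol, are about the same. A second pair of barriers completes the comparison: the barrier in electronic energy above the reactant at its lowest located minimum at B3LYP-D3(BJ)/def2-SVP in the gas phase on the methylene hydrogen path, 17.0 kcal/mol, and that on the methyl hydrogen path, 16.7 kcal/mol, are about the same.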